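Let us put one member on the board in full and look at what sits on or next to the reacting atoms: `FC(F)(F)[C:4]([CH:6]=[CH2:3])=[CH2:2].Fc1c(F)c(F)c(C[CH:1]=[O:8])c(F)c1F>>Fc1c(F)c(F)c(C[C@@H:1]2[CH2:3][CH:6]=[C:4](C(F)(F)F)[CH2:2][O:8]2)c(F)c1F`. On the left we have the diene `[CH2:3]=[CH:6][C:4](=[CH2:2])C(F)(F)F` and the aldehyde `O=CCc1c(F)c(F)c(F)c(F)c1F`. We start with the diene. C2 and C3 are its two outer carbons, and each carries two hydrogens and no other group. C4 and C6 are its two inner carbons. C6 carries one hydrogen and joins C4 to C3. C4 is bonded to C2 and bears the trifluoromethyl group.

Now the aldehyde. C1 is the carbonyl carbon and O8 is its oxygen. C1 carries one hydrogen and a methylene, and that methylene leads to a pentafluorophenyl ring. So the aromatic ring stands one carbon away from C1, and the group on the diene stands on the inner carbon next to C2.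

What must change in the drawing? Two bonds form, C3-C1 and C2-O8. The product is `Fc1c(F)c(F)c(C[C@@H:1]2[CH2:3][CH:6]=[C:4](C(F)(F)F)[CH2:2][O:8]2)c(F)c1F`, and we count a six-membered ring with one oxygen in it. C6-C4 rises to a double bond. C3-C6 drops to a single bond. C4-C2 drops to a single bond. C1-O8 drops to a single bond. In the product, O8 sits between C1 and C2, and C3 sits between C1 and C6.

Now we change one thing, the group on C4, and leave the aldehyde alone. Besides the trifluoromethyl member we have the fluoro member with `[CH2:3]=[CH:6][C:4](=[CH2:2])F`, the formyl member with `[CH2:3]=[CH:6][C:4](=[CH2:2])C=O` and the methyl member with `[CH2:3]=[CH:6][C:4](=[CH2:2])C`. In all four the reacting atoms form a ring of six atoms at the transition state, and the varied group stays outside that ring. We can sort the groups as drawn. Three of them reach C4 through a carbon: that carbon bears three fluorines in the trifluoromethyl group, three hydrogens in the methyl group, and a double bond to its own oxygen in the formyl group. In the fluoro member the atom on C4 is the fluorine itself. From C4 the group is one bond from C2, and it reaches C3 through C6.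

We also have a blind forecast on the board, made from these structures. The forecaster reasoned that the carbonyl carbon would be the electrophilic end and that the pentafluorophenyl group would pull density further away from it. It reasoned that the barrier should depend mainly on how much density the diene could offer from its outer carbons, especially C3. The forecaster expected a methyl group on C4 to push density into the diene. A fluorine on C4 should withdraw through its bonds and give some back through its lone pairs, so the forecaster expected it to be mildly deactivating. The forecaster thought that a formyl group would drain density from the carbons that must act as nucleophiles. The trifluoromethyl group should withdraw strongly with no return donation, and the forecaster expected it to leave C3 the poorest nucleophile of the set. The forecaster expected the barriers to rise from methyl through fluoro and formyl to trifluoromethyl.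

Time for numbers. The level is ωB97M-V/def2-TZVP//B3LYP-D3(BJ)/def2-SVP in the gas phase, the energies are given in electronic energy and a barrier is counted from the separated molecules, unless something else is named. The blind forecast that the barriers would rise in the order the methyl member, the fluoro member, the formyl member and the trifluoromethyl member does not hold: in rising order of the barrier in electronic energy above the separated molecules at ωB97M-V/def2-TZVP//B3LYP-D3(BJ)/def2-SVP in the gas phase: the formyl member, 23.5 kcal/mol; the trifluoromethyl member, 25.2 kcal/mol; the methyl member, 27.8 kcal/mol; the fluoro member, 30.3 kcal/mol. Across the four the calculation gives a range of 6.8 kcal/mol between the lowest and the highest value of the barrier in electronic energy above the separated molecules at ωB97M-V/def2-TZVP//B3LYP-D3(BJ)/def2-SVP in the gas phase in the series. Beside that stands a range of 6.6 kcal/mol between the lowest and the highest value of the barrier in electronic energy above the separated molecules at B3LYP-D3(BJ)/def2-SVP in the gas phase in the series.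

Which other quantity moves from member to member along with these barriers? We take one at a time and begin with the whole change from the two molecules to the ring. In the calculation, in rising order of the reaction energy in electronic energy between the separate, relaxed molecules of the two sides at ωB97M-V/def2-TZVP//B3LYP-D3(BJ)/def2-SVP in the gas phase: the formyl member, -32.7 kcal/mol; the trifluoromethyl member, -31.3 kcal/mol; the methyl member, -29.8 kcal/mol; the fluoro member, -27.0 kcal/mol.

Does the reaction energy go along with the barrier here?

Among the four members, the reaction energy between the separate, relaxed molecules of the two sides rises with the barrier in electronic energy above the separated molecules at ωB97M-V/def2-TZVP//B3LYP-D3(BJ)/def2-SVP in the gas phase.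

Now we walk back to the saddle points themselves. For what comes next we need one convention: charges are IAO charges and bond orders are Wiberg bond orders in the IAO basis, at B3LYP-D3(BJ)/def2-SVP. Taking the two forming bonds drawing by drawing, the optimised structures have 2.11 Å for C3-C1 and 1.99 Å for C2-O8 at the transition state of the trifluoromethyl member, then 2.08 Å for C3-C1 and 2.03 Å for C2-O8 at the transition state of the fluoro member. On the other side of the board we write 2.17 Å for C3-C1 and 1.96 Å for C2-O8 at the transition state of the formyl member, then 2.08 Å for C3-C1 and 2.06 Å for C2-O8 at the transition state of the methyl member.

Does the C2-O8 distance at the transition state go along with the barrier?

Among the four members, in every pair that differs in both, the lower barrier in electronic energy above the separated molecules at ωB97M-V/def2-TZVP//B3LYP-D3(BJ)/def2-SVP in the gas phase goes with the shorter C2-O8 distance at the transition state; in two further pairs the barrier differs though that distance does not.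

Now the charge on C2, the atom bonded to the carbon that bears the group. The computed structures carry a charge of -0.11 e on C2 at the transition state of the trifluoromethyl member, and next to it a charge of -0.17 e on C2 at the transition state of the fluoro member. Beside those we note a charge of -0.10 e on C2 at the transition state of the formyl member, and then a charge of -0.13 e on C2 at the transition state of the methyl member.

Does the charge on C2 at the transition state go along with the barrier?

Among the four members, in every pair that differs in both, the lower barrier in electronic energy above the separated molecules at ωB97M-V/def2-TZVP//B3LYP-D3(BJ)/def2-SVP in the gas phase goes with the less negative charge on C2 at the transition state; in two further pairs the barrier differs though that charge does not.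

One more look at each drawing, this time at how far each forming bond has come. Under the trifluoromethyl drawing we write that C3-C1 stands at 43% of its change in bond order at the transition state of the trifluoromethyl member, and that C2-O8 stands at 38% of its change in bond order. The transition state of the trifluoromethyl member is central. Moving across the board, C3-C1 stands at 46% of its change in bond order at the transition state of the fluoro member, and C2-O8 stands at 37% of its change in bond order. The transition state of the fluoro member is central. The formyl drawing gets a line of its own: C3-C1 stands at 39% of its change in bond order at the transition state of the formyl member, and C2-O8 stands at 40% of its change in bond order. C2-O8 and C3-C1 are about equally far along at the transition state of the formyl member, and the transition state of the formyl member is early. That leaves the methyl drawing, where C3-C1 stands at 44% of its change in bond order at the transition state of the methyl member, and C2-O8 stands at 34% of its change in bond order. The transition state of the methyl member is early.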